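Student: What happens when these two molecules meet, and how do I read the barrier given for this step?

Tutor: Take the drawing as it stands: `Cl[C:5](=[CH2:8])[CH:7]=[O:4].CCO[CH:9]=[CH2:2]>>CCO[C@H:9]1[CH2:8][C:5](Cl)=[CH:7][O:4][CH2:2]1`. Look at the groups on the reacting atoms. In `[CH2:8]=[C:5](Cl)[CH:7]=[O:4]`, chlorine sits on C5, which also carries the aldehyde carbon C7 and a double bond to the methylene end C8, and C7 bears one hydrogen and a double bond to O4. In `[CH2:2]=[CH:9]OCC`, an ethoxy group sits on C9, and C9 is double-bonded to the methylene end C2. The step drawn here, read from left to right, is a hetero-Diels-Alder reaction of a heterodiene with an alkene. The chain C8, C5, C7, O4 is the heterodiene, and C9 with C2 is the alkene. Two bonds form: C8-C9 joins the methylene end of the heterodiene to the carbon with the ethoxy group, and O4-C2 joins the oxygen to the methylene end of the alkene. In the same step C5-C7 rises to a double bond, C8-C5 drops to a single bond, C7-O4 drops to a single bond and C9-C2 drops to a single bond. In the product `CCO[C@@H:9]1[CH2:2][O:4][CH:7]=[C:5](Cl)[CH2:8]1`, a new ring, O4 is the ring oxygen between C7 and C2, C9 bears the ethoxy group, a hydrogen, C8 and C2, and C5 bears chlorine on its new double bond to C7. One level throughout, B3LYP-D3(BJ)/def2-SVP, geometries and harmonic frequencies included; 298.15 K, ideal gases at 1 atm each; in this class two molecules meet at the saddle point; each barrier is taken from the separated molecules. The transition state computed for this step is the exo one. To reach a free energy of activation the electronic barrier is corrected for zero-point energy, for thermal enthalpy and, through minus the temperature times its change, for entropy. This step has an electronic barrier of 24.8 kcal/mol; in free energy it stands at 40.4 kcal/mol: a correction of +15.6 kcal/mol. By itself the entropy term is +14.6 kcal/mol: two molecules that moved freely are one unit at the saddle point, and that motion is now vibration. Four in five of 153 counted steps of the class show a correction from +13.8 kcal/mol to +15.5 kcal/mol, median +14.6 kcal/mol; this step's correction lies over that range. On a further step of the class add 14.6 kcal/mol to the electronic barrier and keep a margin of 0.9 kcal/mol: that held in at least four of five counted steps. For this step the sum is 39.4 kcal/mol, the computed barrier 40.4 kcal/mol: a gap of 1.0 kcal/mol, outside the margin. This step's electronic barrier is better taken from ωB97M-V/def2-TZVP, which on the same geometries gives 32.1 kcal/mol.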